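What sits on and beside the reacting atoms? In `COC[S:2]C`, S2 carries a methyl group and a methoxymethyl group. In `Fc1c(F)c(F)c([C:6](=[O:5])[O:8][OH:7])c(F)c1F`, O7 bears H7 and is bonded to O8, and O8 stands on C6. The same carbon C6 also carries O5 and a benzene ring with five fluorine atoms. Drawn in full, the step is `COC[S:2]C.Fc1c(F)c(F)c([C:6](=[O:5])[O:8][OH:7])c(F)c1F>>COC[S@@:2](C)=[O:7].Fc1c(F)c(F)c([C:6]([OH:5])=[O:8])c(F)c1F`.

The step drawn here, read from left to right, is an oxidation of a sulfide or thiophene at sulfur by a peracid.

Which bonds have to change? S2-O7 forms and H7-O5 forms, while O7-H7 breaks and O7-O8 breaks: two bonds form and two break. C6-O5 drops to a single bond, and O8-C6 rises to a double bond. So O7 ends up on sulfur, H7 ends up on O5, and the acid `O=C(O)c1c(F)c(F)c(F)c(F)c1F` remains.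

None of this gives a height. What has to be known is how high the saddle point lies, and at which level that number stands. The saddle point and the minima on both sides were optimised at B3LYP-D3(BJ)/def2-SVP, and each other level named here is a single point on those geometries. Unless something else is named, an energy here is an electronic energy at B3LYP-D3(BJ)/def2-SVP in the gas phase, and a barrier is counted from the separated molecules.

How high, then, is the saddle point at the level of its own geometry? The calculation finds a barrier in electronic energy above the separated molecules at B3LYP-D3(BJ)/def2-SVP in the gas phase that comes to 2.4 kcal/mol. And what separates the two sides of the step? Here it arrives at a -29.8 kcal/mol reaction energy in electronic energy between the separate, relaxed molecules of the two sides at B3LYP-D3(BJ)/def2-SVP in the gas phase.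

How far do these numbers depend on the level? A first single point yields a barrier in electronic energy above the separated molecules at B3LYP/def2-SVP//B3LYP-D3(BJ)/def2-SVP in the gas phase that comes to 5.9 kcal/mol. For the two sides it has a -28.8 kcal/mol reaction energy in electronic energy between the separate, relaxed molecules of the two sides at B3LYP/def2-SVP//B3LYP-D3(BJ)/def2-SVP in the gas phase. In electronic energy in the gas phase, the change from B3LYP-D3(BJ)/def2-SVP to B3LYP/def2-SVP//B3LYP-D3(BJ)/def2-SVP raises the barrier, counted from the separated molecules, by 3.6 kcal/mol.

What does the next single point, with another functional and another basis set, assign to the saddle point? The answer is a barrier in electronic energy above the separated molecules at M06-2X/6-311+G(d,p)//B3LYP-D3(BJ)/def2-SVP in the gas phase that comes to 13.1 kcal/mol. The two sides of the step receive a -33.1 kcal/mol reaction energy in electronic energy between the separate, relaxed molecules of the two sides at M06-2X/6-311+G(d,p)//B3LYP-D3(BJ)/def2-SVP in the gas phase. In electronic energy in the gas phase, the change from B3LYP-D3(BJ)/def2-SVP to M06-2X/6-311+G(d,p)//B3LYP-D3(BJ)/def2-SVP raises the barrier, counted from the separated molecules, by 10.7 kcal/mol.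

And what does one more single point, again with its own functional and its own basis set, assign? It comes out as a barrier in electronic energy above the separated molecules at ωB97X-D/def2-TZVP//B3LYP-D3(BJ)/def2-SVP in the gas phase that comes to 13.4 kcal/mol. Between the two sides the calculation places a -43.6 kcal/mol reaction energy in electronic energy between the separate, relaxed molecules of the two sides at ωB97X-D/def2-TZVP//B3LYP-D3(BJ)/def2-SVP in the gas phase. In electronic energy in the gas phase, the change from B3LYP-D3(BJ)/def2-SVP to ωB97X-D/def2-TZVP//B3LYP-D3(BJ)/def2-SVP raises the barrier, counted from the separated molecules, by 11.0 kcal/mol.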